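In `[CH:8]#[N+:6][CH2-:3].CO/[CH:2]=[CH:4]/C#N>>CO[C@H:2]1[CH:8]=[N:6][CH2:3][C@@H:4]1C#N`, a methoxy group sits on C2 and a cyano group on C4, the two carbons of the alkene, while C8 bears one hydrogen and C3 bears two. As drawn, from left to right, this step is a 1,3-dipolar cycloaddition of a nitrile ylide to an alkene. The ylide is a chain of three heavy atoms: C8 is triply bonded to N6, which bears a positive formal charge, and N6 is singly bonded to C3, a methylene end with a negative formal charge. The alkene is drawn as the trans isomer. Two bonds form, C8-C2 and C3-C4, and C2-C4 drops to a single bond. The carbon-nitrogen triple bond of the ylide appears as a double bond in the product. The product `CO[C@H:2]1[CH:8]=[N:6][CH2:3][C@@H:4]1C#N` is neutral and holds a five-membered ring with one nitrogen, and it has two stereocentres, C2 and C4. The barriers told here are electronic energies, all at B3LYP-D3(BJ)/def2-SVP; nothing was optimised in a solvent model: the gas-phase geometries are kept, and the energy in such a model is computed on them as they are; barriers are heights above the separated molecules. In the gas phase this step's barrier is 4.2 kcal/mol; in a conductor-like polarizable continuum model of toluene it is 5.2 kcal/mol, and the shift is +1.0 kcal/mol. With 166 steps of this class counted, the shift of the barrier has +1.0 kcal/mol as its median and +0.5 kcal/mol to +1.5 kcal/mol as the span of eight in ten; this step belongs to those counted and lies within that span. If a further step of this class is in question, its barrier in the gas phase plus 1.0 kcal/mol stands for the one in the conductor-like model of toluene, plus or minus 0.5 kcal/mol, the span's greatest distance from the median; the margin tells how well the one medium's barrier can stand in for the other's, nothing on the continuum model's accuracy. Put to this step, the rule gives 4.2 kcal/mol plus 1.0 kcal/mol, or 5.2 kcal/mol: to the tenth the barrier computed in the conductor-like model of toluene; with nothing added the gap would be 1.0 kcal/mol.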